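`c1cc(cc(C(=O)c2cc(c(c([c:3]c2C)OC[CH:2]=[CH2:6])=O)O)c1)Br`

How far apart are C2 and C3 at the transition state of the step below, and how high is its barrier?

The reaction as drawn is `c1cc(cc(C(=O)c2cc(c(c([c:3]c2C)OC[CH:2]=[CH2:6])=O)O)c1)Br>>c1(cc(C(=O)c2c([c:3]3[C@H:2]([CH2:6])COc3c(c(c2)O)=O)C)ccc1)Br`.

What happens here is an attack of an aryl radical on an allyl group that makes a five-membered ring.

The reactant carries a ring of seven carbons. The radical sits on C3. One ring neighbour of C3 bears the methyl group, and the other bears the oxygen of the allyl group. That oxygen and a methylene group link this neighbour to C2, and C2 is double-bonded to the terminal carbon C6.

Reading the two sides of the arrow gives the changes. C2-C3 forms, and C6-C2 becomes a single bond. The product draws the radical on C6, a methylene end attached to the new ring, and C2 is drawn there as a stereocentre. The ketone group with its bromophenyl ring, the hydroxyl group and the ring carbonyl are drawn the same on both sides.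

Two questions on geometry are open. How close are the two carbons of the new bond at the saddle point, and how much has the double bond changed there? The calculation gives C2-C3 of length 2.36 Å at the transition state, beside C6-C2 at 1.34 Å in the transition structure. For comparison, the optimised structures have C6-C2 measuring 1.32 Å in the path's first minimum, C6-C2 measuring 1.49 Å at the product end of the path and C2-C3 measuring 1.53 Å in the path's last minimum.

What remains is the energy: what is the barrier, and where does the step finish? For these two answers, the measure is gas-phase electronic energy, from the minimum at the start of the path. The origin of both geometries and energies is OrbMol v2 (a neural network potential). The computation returns a barrier of 1.6 kcal/mol. Next comes a -29.3 kcal/mol reaction energy between the minima at either end. The barrier is that of a single starting conformer. The potential was fitted to ωB97M-V in def2-TZVPD.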